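Let us stand at the reactant end of the path and draw what is there: `C[Si](C)(C)Oc1cccc[c:5]1[N+:2]#[C-:9]`. We read it slowly. There is a benzene ring, and two neighbouring ring carbons carry the substituents. One of them holds an oxygen, and that oxygen carries the trimethylsilyl group. The other is C5, and C5 is bonded to N2. N2 in turn is triply bonded to the terminal carbon C9. The drawing puts a formal plus charge on N2 and a formal minus charge on C9, so the ring is tied to this group through nitrogen, and carbon stands at the outer end.

Now we write the other side of the arrow: `C[Si](C)(C)Oc1cccc[c:5]1[C:9]#[N:2]`. The oxygen and its trimethylsilyl group have the same connections as on the left. The ring still has C5, but C5 now holds C9, C9 is triply bonded to N2, and N2 stands at the outer end, with no formal charges left anywhere.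

The step drawn here, read from left to right, is a rearrangement of an isocyanide to a nitrile.

Comparing the two drawings, we can name what has to happen at C5. C5-C9 forms and C5-N2 breaks. N2 and C9 stay bonded to each other on both sides of the arrow. Two bonds change, and C5 is common to both.

The board now holds some open questions. How high is the climb between the two ends? Where along the path does the transition state lie? Does the path run in one stage or in several? And do the two bonds change together or one after the other?

To follow them we fix our terms. For the energies, barriers are counted from the minimum at the reactant end of the path; unless something else is named they are given in electronic energy, in the gas phase, at B3LYP-D3(BJ)/def2-SVP. For the bonds, bond orders are Wiberg bond orders in the IAO basis and charges are IAO charges.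

We walk the path from the reactant end, with our eyes on C5 and its two partners, C9 and N2. The stretch in which the bonds change is where we begin. 2% into the stretch of the path in which the bonds change, the electronic energy at B3LYP-D3(BJ)/def2-SVP in the gas phase stands at 20.2 kcal/mol above the minimum at the reactant end of the path; C5-C9 is 2.29 Å long (bond order 0.05), C5-N2 is 1.43 Å long (0.97).

Now we keep the same two bonds in view and ask about their order along the stretch. C5-C9 reaches half of its change at 53% of the stretch of the path in which the bonds change, and C5-N2 reaches half of its change at 58% of that stretch.

Next we ask about the shape of the whole profile. The path has a single stage.

Then comes the top of the climb, and the question of where it lies. The transition state comes at 66% of the stretch of the path in which the bonds change, and judged by how far the bond changes have come, the transition state is late.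

What do C5, C9 and N2 look like at that saddle point? 66% into the stretch of the path in which the bonds change, the electronic energy at B3LYP-D3(BJ)/def2-SVP in the gas phase stands at 41.0 kcal/mol above the minimum at the reactant end of the path; C5-C9 is 1.61 Å long (bond order 0.72), C5-N2 is 1.81 Å long (0.43). The calculation puts the climb at a 41.0 kcal/mol barrier in electronic energy above the minimum at the reactant end of the path at B3LYP-D3(BJ)/def2-SVP in the gas phase, with a 36.5 kcal/mol barrier in electronic energy above the minimum at the reactant end of the path at ωB97M-V/def2-TZVP//B3LYP-D3(BJ)/def2-SVP in the gas phase beside it.

Beyond the saddle point we stay with the same atoms and go to the close of the stretch, where we look at how C9 and N2 stand around C5. 100% into the stretch of the path in which the bonds change, the electronic energy at B3LYP-D3(BJ)/def2-SVP in the gas phase stands at 19.3 kcal/mol above the minimum at the reactant end of the path; C5-C9 is 1.48 Å long (bond order 1.00), C5-N2 is 2.23 Å long (0.04). The point at 100% of that stretch is not the path's end: its energy stands 39.7 kcal/mol above the minimum at the product end of the path. The whole step comes out with a reaction energy of -20.4 kcal/mol in electronic energy between the minima at the two ends of the path at B3LYP-D3(BJ)/def2-SVP in the gas phase.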